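Bonds to make and break in `FC(F)c1ccc([C:2]#[N+:1][S-:8])cc1.Cl[C:6]#[CH:7]>>FC(F)c1ccc(-[c:2]2[n:1][s:8][c:6](Cl)[cH:7]2)cc1`: C2-C7 forms, joining the nitrile carbon of the dipole to the hydrogen-bearing carbon of the alkyne, and S8-C6 forms, joining the sulfur end of the dipole to the chlorine-bearing carbon of the alkyne. No bond breaks outright. The reactants have two drawn triple bonds, C2-N1 and C7-C6, and each of these remains as a bond of the new ring.

Now the partners, one at a time. `FC(F)c1ccc([C:2]#[N+:1][S-:8])cc1` is the nitrile sulfide: a chain of three atoms, C2, N1 and S8, with a formal plus charge on N1 and a formal minus charge on S8. C2 carries a benzene ring directly, and that ring has a difluoromethyl group in the para position. S8 is the terminal atom and carries no substituent. N1 carries none either. `Cl[C:6]#[CH:7]` is chloroethyne, an alkyne of two carbons: C6 carries the chlorine and C7 carries the hydrogen.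

The product is an isothiazole, `FC(F)c1ccc(-[c:2]2[n:1][s:8][c:6](Cl)[cH:7]2)cc1`. Its five-membered ring holds one nitrogen, one sulfur and three carbons. Going round it from nitrogen gives N1, S8, C6, C7, C2 and back to N1. The drawing of the product has no formal charges left. The benzene ring stays on C2, joined to the new ring by a single bond, with its difluoromethyl group still para. The chlorine stays on C6, the ring neighbour of S8. The hydrogen stays on C7, which sits between the two substituted ring carbons, C2 and C6.

A card of this reaction's class is counted over 41 reactions that we have computed ourselves, each with a path that joins its two ends; each is, as drawn, a 1,3-dipolar cycloaddition of a nitrile sulfide to an alkyne; all of them are computed here along the path that bonds the substituted carbon of the alkyne to the sulfur end of the dipole, and pair a nitrile sulfide with a terminal alkyne; the card was counted without this reaction, of which the same holds. A barrier counts from the separated molecules; all energies are electronic, at ωB97M-V/def2-TZVP//B3LYP-D3(BJ)/def2-SVP in the gas phase. From 5.6 kcal/mol to 11.5 kcal/mol run the middle eight tenths of the card's barriers; their median, 8.4 kcal/mol, is what the card estimates for this reaction. With each member left out in turn, the median of the others misses its barrier by 1.9 kcal/mol on the mean and comes within two kcal/mol for 44% of them. This reaction's calculated barrier is 12.2 kcal/mol. That lies over the upper end of the span of the card's middle eight tenths. The estimate missed by 3.8 kcal/mol, too low; that is larger than the card's mean error of 1.9 kcal/mol. At the saddle point, C2-C7: between 2.16 Å and 2.36 Å in eight of ten of the card's reactions, 2.24 Å in their median, which is the estimate, 2.31 Å in the calculation, 0.07 Å apart; S8-C6: between 2.71 Å and 3.32 Å in eight of ten of the card's reactions, 2.85 Å in their median, which is the estimate, 2.77 Å in the calculation, 0.08 Å apart. Which of the two forming bonds is the longer, the estimate has right: S8-C6. As judged by how far its bonds have changed, the saddle point is early.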